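How far along is the one new bond when this closure reaches the top of its path? I start from the drawing: `C[C:6]#[N+:7][N-:1][C:3](C1CCCC1)=[CH2:4]>>C[C:6]1=[N:7][N:1]=[C:3](C2CCCC2)[CH2:4]1`. The step drawn here, read from left to right, is a 1,5-electrocyclisation of an N-vinyl nitrile imine.

I read the left side atom by atom. C6 carries a methyl group and is triply bonded to N7. N7 bears the plus charge. N1 bears the minus charge and is joined to C3. C3 carries the cyclopentyl group and a double bond to the methylene end, C4. So the chain runs C6, N7, N1, C3, C4, and its two ends are C6 and C4.

Now the right side. The product holds a five-membered ring and no formal charges. One bond forms: C6-C4. The drawing shows no bond breaking. The rest is a shift of bonds along the chain. N1-C3 rises to a double bond. C3-C4 drops to a single bond. C6-N7 is drawn triple on the left and double on the right. N1-N7 is drawn single on both sides.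

Both ends of the new bond have neighbours to note. The methyl group sits on C6 itself, and the cyclopentyl group sits on C3, next to C4.

So I have three questions. How long is the new bond at the saddle point? How far have the other bonds moved? Do its two end atoms change charge on the way up?

I take the length. The transition state has C6-C4 measuring 2.40 Å at the transition state, and the closed ring has C6-C4 measuring 1.50 Å at the product end of the path.

I turn to bond orders next. The bond orders are of Wiberg's kind, in the IAO basis and the charges are IAO charges, at B3LYP-D3(BJ)/def2-SVP. The saddle point shows C6-C4 with a bond order of 0.33 at the transition state. In terms of progress, C6-C4 has covered 27% of the way to its product bond order. Along the chain I find N1-C3 with a bond order of 1.32, C3-C4 with a bond order of 1.52 and C6-N7 with a bond order of 2.06. The bond between the two nitrogens stands at N1-N7 with a bond order of 1.32.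

I check the charges at the two ends. One end shows C6 with a charge of 0.01 e at the reactant end of the path and C6 with a charge of 0.07 e at the transition state. The other end shows C4 with a charge of -0.39 e at the reactant end of the path and C4 with a charge of -0.39 e at the transition state.

Where does this point lie between reactant and product? The saddle point is early. Is there any stop on the way? The path runs in one stage.

Now the height. Barriers are counted from the minimum at the reactant end of the path; unless something else is named they are given in electronic energy, in the gas phase, at PBE0-D3(BJ)/def2-SVP//B3LYP-D3(BJ)/def2-SVP. The calculation gives a barrier in electronic energy above the minimum at the reactant end of the path at PBE0-D3(BJ)/def2-SVP//B3LYP-D3(BJ)/def2-SVP in the gas phase that comes to 17.8 kcal/mol.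

Where does the step end? The path closes with a reaction energy in electronic energy between the minima at the two ends of the path at PBE0-D3(BJ)/def2-SVP//B3LYP-D3(BJ)/def2-SVP in the gas phase that comes to -44.6 kcal/mol.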